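The question is how high the barrier of the step `[H]/N=[C:6](/C)[C:1](=C)/[C:5](O)=[CH:8]\C>>[H]/N=[C:6](/C)[CH:8](C)[C:5](O)=[C:1]=C` lies, how long the changing bonds are at its transition state, and what that transition state looks like.

The forecaster could see the two structures, the list of bonds that change, the level of theory and the medium; it could see no number of the calculation. In the reactant the imine carbon C6, which bears a methyl group, is bonded to C1. C1 carries a methylene group and is bonded to C5. C5 bears the hydroxyl group and is double-bonded to C8, and C8 bears a hydrogen and a methyl group. The methylene carbon, C1, C5 and C8 therefore make up a conjugated diene. In the product C6 is bonded to C8, and the methylene carbon, C1 and C5 make up an allene with the hydroxyl group on C5. Hence C6-C8 forms, C1-C6 breaks, C5-C1 rises to a double bond and C5-C8 drops to a single bond. The reacting atoms are C6, C1, C5 and C8.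

The forecaster judged this a direct shift of a carbon group with nothing to assist the migrating carbon. It reasoned that such a shift would be hard, since C6 would have to keep partial bonding to both C1 and C8 while the diene lost its full conjugation. The forecaster thought that the four-membered arrangement would add a further cost. For the barrier it expected the value of an uncatalysed carbon migration. The forecaster reasoned that the allene would be less stable than the conjugated diene, so the step should be clearly endothermic. From that the forecaster inferred a late transition state, one that should resemble the product. It expected C1-C6 to be long and largely broken, and it expected C6-C8 to be the shorter of the two.

The breaking bond is the place to start. The calculation has C1-C6 measuring 1.50 Å at the reactant end of the path and C1-C6 measuring 2.18 Å at the transition state. The forecast of 2.25 Å for C1-C6 came out 0.07 Å too long, which counts as a hit. Next is the bond that forms. The optimised structures have C6-C8 measuring 1.54 Å at the product end of the path and C6-C8 measuring 2.22 Å at the transition state. The forecast of 2.10 Å for C6-C8 came out 0.12 Å too short, which counts as a hit. C6-C8 at the transition state, 2.22 Å, is longer than C1-C6, 2.18 Å.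

Two further quantities describe the saddle point. The bond orders are of Wiberg's kind, in the IAO basis and the charges are IAO charges, at B3LYP-D3(BJ)/def2-SVP. The calculation gives C6-C8 with a bond order of 0.29 at the transition state and C1-C6 with a bond order of 0.29. The two bonds of the carbon chain show C5-C1 with a bond order of 1.19 and C5-C8 with a bond order of 1.28. C6-C8 has made 29% of its change in bond order, and C1-C6 has made 73% of its change in bond order. On average the two forming and breaking bonds stand at 51% of their change in bond order. The blind forecast that the transition state would be late does not hold: the transition state is central. On the sequence, along the path C1-C6 changes before C6-C8. Along the path the bonds change in one stage.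

The charges on the atoms of the shift are the next item. The migrating carbon has C6 with a charge of 0.17 e at the reactant end of the path and C6 with a charge of 0.27 e at the transition state. Its old partner has C1 with a charge of -0.06 e at the reactant end of the path and C1 with a charge of -0.23 e at the transition state. Its new partner has C8 with a charge of -0.19 e at the reactant end of the path and C8 with a charge of -0.23 e at the transition state.

What remains is the energy. Barriers are counted from the minimum at the reactant end of the path; unless something else is named they are given in electronic energy, in the gas phase, at ωB97M-V/def2-TZVP//B3LYP-D3(BJ)/def2-SVP. The calculation puts the step at a reaction energy of 14.0 kcal/mol in electronic energy between the minima at the two ends of the path at ωB97M-V/def2-TZVP//B3LYP-D3(BJ)/def2-SVP in the gas phase. For the climb it yields an 89.4 kcal/mol barrier in electronic energy above the minimum at the reactant end of the path at ωB97M-V/def2-TZVP//B3LYP-D3(BJ)/def2-SVP in the gas phase. The blind forecast of 45.0 kcal/mol for the barrier in electronic energy above the minimum at the reactant end of the path at ωB97M-V/def2-TZVP//B3LYP-D3(BJ)/def2-SVP in the gas phase came out 44.4 kcal/mol too low.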